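In the reaction `N#CC[C@H:9]([F:1])[CH2:5][SiH3:2]>>N#CC[CH:9]=[CH2:5].[F:1][SiH3:2]`, Si2-F1 forms, Si2-C5 breaks and C9-F1 breaks. The step drawn here, read from left to right, is a four-centre beta-elimination of a 2-substituted ethylsilane. The reactant `N#CC[C@H:9]([F:1])[CH2:5][SiH3:2]` is an open-chain nitrile with a fluorine and a silyl group on neighbouring carbons. C9 carries F1, one hydrogen and the cyanomethyl group, and it is drawn as a stereocentre with a defined configuration. C5 is a methylene carbon bonded to C9 and Si2. Besides C5, Si2 carries three hydrogens. The product side consists of two separate molecules. One is the alkene `[CH2:5]=[CH:9]CC#N`, also a nitrile, in which C5-C9 rises to a double bond. Its methylene end is C5, and C9 bears one hydrogen and the cyanomethyl group, with its drawn stereocentre gone. The other is fluorosilane `[F:1][SiH3:2]`, in which Si2 bears F1 and three hydrogens. Each reaction energy is taken between the separate, relaxed molecules of the two sides; electronic energies in the gas phase are used throughout; the geometries come from B3LYP-D3(BJ)/def2-SVP and stay the same at both levels. At B3LYP/def2-SVP this step's reaction energy is -10.0 kcal/mol; at B3LYP-D3(BJ)/def2-SVP it is -6.0 kcal/mol; that is a shift of +4.0 kcal/mol. Within the class, over 158 counted steps, the shift has its median at +5.8 kcal/mol; +4.3 kcal/mol to +7.7 kcal/mol holds eight of ten; this step, one of those counted, lies under that span. For a further step of this class, the class's rule gives its reaction energy at B3LYP-D3(BJ)/def2-SVP as the one at B3LYP/def2-SVP plus 5.8 kcal/mol, allowing 1.9 kcal/mol, that span's farthest reach from its median; the margin is on the shift between the two levels alone, not on how accurate either level is. For this step the rule yields -10.0 kcal/mol plus 5.8 kcal/mol, that is -4.2 kcal/mol; the value computed at B3LYP-D3(BJ)/def2-SVP is -6.0 kcal/mol, 1.8 kcal/mol away, inside the margin; since the margin is the span's longer side, a step beyond the end nearer the median can still lie inside it.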